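Can you walk me through how this ring comes apart?

Let us start with the step as drawn: `COC(=O)[C:10]1=[C:7](c2cccnc2)[O:2][C:5](=[O:4])[C:9]1=[O:1]>>COC(=O)[C:10]([C:7](c1cccnc1)=[O:2])=[C:9]=[O:1].[C-:5]#[O+:4]`. The ring has five atoms: C10, C7, O2, C5 and C9. C10 carries the methyl ester group and is double-bonded to C7. C7 carries the pyridyl group and is bonded to the ring oxygen O2. O2 is bonded to C5, which carries the carbonyl oxygen O4. C5 is joined to C9, which carries the carbonyl oxygen O1 and closes the ring back to C10.

The step drawn here, read from left to right, is a loss of carbon monoxide from a furan-2,3-dione to an alpha-oxoketene.

Two bonds break, O2-C5 and C5-C9. Both end on C5, which leaves with O4 as carbon monoxide. C5-O4 rises to a triple bond, and in what remains, O2-C7 rises to a double bond, C10-C7 drops to a single bond and C9-C10 rises to a double bond.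

Before any numbers, consider what one might reason from these drawings alone. The forecaster thought the link between the two carbonyl carbons C5 and C9 would be weak. It expected the carbon-oxygen bond O2-C5 to be stronger. The forecaster concluded that C5-C9 would stretch first and that O2-C5 would trail. The forecaster pictured two distinguishable stages around one transition state. The forecaster judged that this transition state would lie near the middle of the path. The forecaster reasoned its barrier height from the stable diatomic expelled and the conjugated product that would form.

Now we can walk along the path. What follows is electronic energy at B3LYP-D3(BJ)/def2-SVP in the gas phase wherever nothing else is named, with each barrier counted from the minimum at the reactant end of the path. Bond orders are Wiberg bond orders in the IAO basis and charges are IAO charges.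

The atoms to watch are C5, O2 and C9: 3% into the stretch of the path in which the bonds change, the electronic energy at B3LYP-D3(BJ)/def2-SVP in the gas phase stands at 7.4 kcal/mol above the minimum at the reactant end of the path; O2-C5 is 1.49 Å long (bond order 0.85), C5-C9 is 1.62 Å long (0.84).

Where does the transition state lie? The transition state lies at 48% of the stretch of the path in which the bonds change. As for its position, the blind forecast that the transition state would be central does not hold: judged by how far the bond changes have come at the transition state, 68% on average (under 40% early, over 60% late), the transition state is late; the per cent of the stretch says where it lies on the way, which is another measure.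

For this transition state the calculation gives a barrier of 27.2 kcal/mol in electronic energy above the minimum at the reactant end of the path at ωB97M-V/def2-TZVP//B3LYP-D3(BJ)/def2-SVP in the gas phase. The path itself has a barrier of 29.0 kcal/mol in electronic energy above the minimum at the reactant end of the path at B3LYP-D3(BJ)/def2-SVP in the gas phase. The blind forecast of 30.0 kcal/mol for the barrier in electronic energy above the minimum at the reactant end of the path at B3LYP-D3(BJ)/def2-SVP in the gas phase came out 1.0 kcal/mol too high, which counts as a hit.

Do C5-C9 and O2-C5 change together or one after the other? The blind forecast that C5-C9 would change before O2-C5 along the path does not hold: along the path C5-C9 lags behind O2-C5. O2-C5 reaches half of its change at 25% of the stretch of the path in which the bonds change, while C5-C9 reaches half of its change at 42% of that stretch. The blind forecast that the path would run in two stages does not hold: the path runs in one stage.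

For O2-C5 and C5-C9 once more, 75% into the stretch of the path in which the bonds change, the electronic energy at B3LYP-D3(BJ)/def2-SVP in the gas phase stands at 26.4 kcal/mol above the minimum at the reactant end of the path; O2-C5 is 2.32 Å long (bond order 0.11), C5-C9 is 2.42 Å long (0.13).

At 75% of that stretch the path is not yet at its end: the energy there lies 9.6 kcal/mol above the minimum at the product end of the path. The step as a whole has a 16.8 kcal/mol reaction energy in electronic energy between the minima at the two ends of the path at B3LYP-D3(BJ)/def2-SVP in the gas phase. B3LYP-D3(BJ)/def2-SVP puts this step's reaction energy too high: on the same geometries ωB97M-V/def2-TZVP gives +8.9 kcal/mol.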